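Begin with what sits on the reacting atoms in `COC(=O)[C:9]1=[CH:7]C[CH:8]=[CH:1]1.c1coc(C[CH:2]=[O:6])n1>>COC(=O)[C:9]1=[CH:1][C@H:8]2C[C@@H:7]1[C@@H:2](Cc1ncco1)[O:6]2`. In the five-membered ring, the ester group stands on C9, next to C7 and C1, and a methylene links C7 to C8. In the other molecule, C2 carries the aldehyde oxygen O6 and a methylene arm that ends in an oxazole ring. What has to change? C7-C2 forms and C8-O6 forms. C2-O6 drops to a single bond, C7-C9 drops to a single bond, C1-C8 drops to a single bond, and C9-C1 rises to a double bond. The step drawn here, read from left to right, is a hetero-Diels-Alder reaction of a diene with a heterodienophile. The saddle point is endo, and its reacting atoms form a ring of six.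

What should you expect from the structures alone? The forecaster reasoned that a carbonyl pi bond is strong and polarized and so makes a poor dienophile for a neutral diene. The forecaster argued that the ester on C9 would pull electrons from the diene and weaken its donation into the carbonyl carbon. The forecaster thought the aldehyde would lack any activation by a Lewis acid. All of this should push the barrier above that of an all-carbon case. For the end of the path, the trade of two pi bonds for two sigma bonds would pay, but the strong carbonyl pi bond and the bicyclic oxa-bridge should take some of that back. It also expected the new alkene conjugated with the ester to recover some stability.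

So how high is the climb? For what comes next, here the level is ωB97M-V/def2-TZVP//B3LYP-D3(BJ)/def2-SVP in the gas phase, energies are told in electronic energy and a barrier is measured from the separated molecules, save where something else is named. The calculation finds an 18.1 kcal/mol barrier at ωB97M-V/def2-TZVP//B3LYP-D3(BJ)/def2-SVP in the gas phase, in electronic energy, above the separated molecules. The blind forecast of 27.0 kcal/mol for the barrier in electronic energy above the separated molecules at ωB97M-V/def2-TZVP//B3LYP-D3(BJ)/def2-SVP in the gas phase proved 8.9 kcal/mol too high.

Now walk up the ladder of energies with me. The next rung carries a 20.6 kcal/mol barrier at ωB97M-V/def2-TZVP//B3LYP-D3(BJ)/def2-SVP in the gas phase, in electronic energy with zero-point energy, above the separated molecules. The rung after that carries a 19.6 kcal/mol barrier at ωB97M-V/def2-TZVP//B3LYP-D3(BJ)/def2-SVP in the gas phase, in enthalpy, above the separated molecules. The free energy of activation is the gap in Gibbs energy between the saddle point and its starting point, the quantity that enters a rate expression. Here you read a 35.0 kcal/mol barrier at ωB97M-V/def2-TZVP//B3LYP-D3(BJ)/def2-SVP in the gas phase, in free energy (harmonic, 1 atm), above the separated molecules. Change the treatment of the low modes and you have a 35.6 kcal/mol barrier at ωB97M-V/def2-TZVP//B3LYP-D3(BJ)/def2-SVP in the gas phase, in free energy (low modes after Grimme, 1 atm), above the separated molecules. Move the harmonic value to the other standard state and you find a 33.1 kcal/mol barrier at ωB97M-V/def2-TZVP//B3LYP-D3(BJ)/def2-SVP in the gas phase, in free energy (harmonic, 1 M), above the separated molecules. Do the same for the low-mode value and you find a 33.7 kcal/mol barrier at ωB97M-V/def2-TZVP//B3LYP-D3(BJ)/def2-SVP in the gas phase, in free energy (low modes after Grimme, 1 M), above the separated molecules.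

From where do you count? So far every barrier started at the separated molecules. The other zero is the complex, and from there you find a 24.7 kcal/mol barrier at ωB97M-V/def2-TZVP//B3LYP-D3(BJ)/def2-SVP in the gas phase, in electronic energy, above the complex of the two partners. Its partner on the free-energy rung is a 29.5 kcal/mol barrier at ωB97M-V/def2-TZVP//B3LYP-D3(BJ)/def2-SVP in the gas phase, in free energy (harmonic, 1 atm), above the complex of the two partners.

And where does the step lead? The step has a -15.1 kcal/mol reaction energy at ωB97M-V/def2-TZVP//B3LYP-D3(BJ)/def2-SVP in the gas phase, in electronic energy, between the separate, relaxed molecules of the two sides. Its path has a -7.8 kcal/mol reaction energy at ωB97M-V/def2-TZVP//B3LYP-D3(BJ)/def2-SVP in the gas phase, in electronic energy, between the minima at the two ends of the path. The geometry level has a -3.2 kcal/mol reaction energy at B3LYP-D3(BJ)/def2-SVP in the gas phase, in electronic energy, between the minima at the two ends of the path. The blind forecast of -14.0 kcal/mol for the reaction energy in electronic energy between the separate, relaxed molecules of the two sides at ωB97M-V/def2-TZVP//B3LYP-D3(BJ)/def2-SVP in the gas phase proved 1.1 kcal/mol too high, which counts as a hit.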